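I start with the drawing: `[N-:3]=[N+:8]=[O:7].C[Si](C)(C)[C:1](C)=[CH2:5]>>C[Si](C)(C)[C@@:1]1(C)[O:7][N:8]=[N:3][CH2:5]1`. The three-atom partner is `[N-:3]=[N+:8]=[O:7]`. The alkene here is `[CH2:5]=[C:1](C)[Si](C)(C)C`. C1 carries a methyl group and a trimethylsilyl group. C5 is a methylene end with no substituent. Two bonds form: O7-C1 and N3-C5. C1-C5 drops to a single bond. O7-N8 drops to a single bond as drawn. I now make one change. The trimethylsilyl group gives way to an acetyl group, and the alkene becomes `[CH2:5]=[C:1](C)C(C)=O`. The three-atom partner stays. The methyl group on C1 stays. I note where the change sits: directly on C1, a carbon that takes a new bond.

What would one expect from the structures alone? The forecaster reasoned that the acetyl group would conjugate with the double bond and lower the alkene's acceptor orbital. The forecaster thought the carbonyl would draw electron density away from C5, the carbon that the negative nitrogen end should attack. The forecaster judged the trimethylsilyl group a weak donor that would do little for that orbital. The forecaster argued that its three methyl groups would stand in the way of the incoming oxygen. The forecaster concluded that the acetyl member would have the lower barrier, and that the gap would be clear.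

Unless the sentence names something else, read every energy as electronic energy at ωB97M-V/def2-TZVP on geometries from B3LYP-D3(BJ)/def2-SVP in the gas phase and every barrier as measured from the separated molecules. The blind forecast that the acetyl member would have the lower barrier does not hold: the barrier in electronic energy above the separated molecules at ωB97M-V/def2-TZVP//B3LYP-D3(BJ)/def2-SVP in the gas phase for the acetyl member, 28.8 kcal/mol, is higher than that for the trimethylsilyl member, 26.2 kcal/mol. On the size of the gap, the blind forecast of 3.0 kcal/mol for the gap by which the acetyl member would lie below the other, both barriers taken in electronic energy above the separated molecules at ωB97M-V/def2-TZVP//B3LYP-D3(BJ)/def2-SVP in the gas phase, came out 5.6 kcal/mol too large. I put the pair in one line: the barrier in electronic energy above the separated molecules at ωB97M-V/def2-TZVP//B3LYP-D3(BJ)/def2-SVP in the gas phase of the trimethylsilyl member lies 2.6 kcal/mol below that of the acetyl member.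

Now I go to the two transition states. In both, the reacting atoms form a ring of five atoms. The acetyl transition state is s-cis. For how far each bond has come, the bond orders are of Wiberg's kind, in the IAO basis, at B3LYP-D3(BJ)/def2-SVP. I fix the position on the path now: the transition state is early in both members. The changed group sits on C1. I ask about O7-C1, then about N3-C5. The two members are about the same in the mean share of their change in bond order that the two forming bonds have made, the share of its change in bond order that O7-C1 has made and the share of its change in bond order that N3-C5 has made, all at the transition state. Within the acetyl member I can place the two bonds against each other: N3-C5 is further along than O7-C1 at the transition state of the acetyl member.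

How evenly do the two bonds change? The synchronicity at the transition state of the trimethylsilyl member, 0.81, is larger than that at the transition state of the acetyl member, 0.75.

Where does the step end? The reaction energy in electronic energy between the separate, relaxed molecules of the two sides at ωB97M-V/def2-TZVP//B3LYP-D3(BJ)/def2-SVP in the gas phase for the acetyl member, -11.3 kcal/mol, and that for the trimethylsilyl member, -12.1 kcal/mol, are about the same.

I finish with the energies from the geometry calculation itself, where the barrier in electronic energy above the separated molecules at B3LYP-D3(BJ)/def2-SVP in the gas phase for the trimethylsilyl member, 19.9 kcal/mol, is lower than that for the acetyl member, 22.7 kcal/mol.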